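Let us put the two molecules on the board and begin with what sits where. In `[N-:7]=[N+:1]=[CH:3]S(=O)(=O)c1ccccc1` the carbon C3 carries one hydrogen and a phenylsulfonyl group, and it is bonded to N1, which is bonded in turn to the terminal nitrogen N7. In `[CH:4]#[C:6]C` the terminal carbon C4 carries a hydrogen, and its neighbour C6 carries a methyl group. Now the step as drawn, with the labels in place: `O=S(=O)(c1ccccc1)[CH:3]=[N+:1]=[N-:7].C[C:6]#[CH:4]>>C[C:6]1=[CH:4][C@@H:3](S(=O)(=O)c2ccccc2)[N:1]=[N:7]1`.

As drawn, from left to right, this step is a 1,3-dipolar cycloaddition of a diazo compound to an alkyne.

We read the bonds off the drawing. Two bonds form, C3-C4 and N7-C6. C3-N1 drops to a single bond. C4-C6 is a triple bond on the left and a double bond on the right. The drawn product has a ring of five atoms, with the sulfonyl group on C3 and the methyl group on C6. At the saddle point the reacting atoms form a ring of five atoms.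

The saddle point and the minima on both sides are optimised at B3LYP-D3(BJ)/def2-SVP, and every other level we write up here is a single point on those structures. How high is the barrier for this pair of molecules? How far does that number differ from level to level, and in which direction? What happens to the reaction energy across the same levels?

Before any number, we fix the convention: unless something else is named, an energy here is an electronic energy at B3LYP-D3(BJ)/def2-SVP in the gas phase, and a barrier is counted from the separated molecules.

We take the levels one functional after another, and within a functional one basis set after another, beginning with the shifts. On the first line of the board, going from B3LYP-D3(BJ)/def2-SVP to B3LYP/6-31G(d)//B3LYP-D3(BJ)/def2-SVP, in electronic energy in the gas phase, raises the barrier, counted from the separated molecules, by 7.2 kcal/mol. On the second line, going from B3LYP-D3(BJ)/def2-SVP to B3LYP/def2-SVP//B3LYP-D3(BJ)/def2-SVP, in electronic energy in the gas phase, raises the barrier, counted from the separated molecules, by 8.8 kcal/mol. The third line changes the basis set alone: going from B3LYP-D3(BJ)/def2-SVP to B3LYP-D3(BJ)/def2-TZVP//B3LYP-D3(BJ)/def2-SVP, in electronic energy in the gas phase, raises the barrier, counted from the separated molecules, by 3.9 kcal/mol. Another functional comes on the fourth line, where going from B3LYP-D3(BJ)/def2-SVP to M06-2X/def2-TZVP//B3LYP-D3(BJ)/def2-SVP, in electronic energy in the gas phase, raises the barrier, counted from the separated molecules, by 7.9 kcal/mol. The fifth line brings one further functional and a basis set of its own: going from B3LYP-D3(BJ)/def2-SVP to ωB97X-D/6-311+G(d,p)//B3LYP-D3(BJ)/def2-SVP, in electronic energy in the gas phase, raises the barrier, counted from the separated molecules, by 4.8 kcal/mol.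

How high does the saddle point stand on each line, taken in the same order? With the saddle point and the minima on both sides kept as optimised at B3LYP-D3(BJ)/def2-SVP, the barrier in electronic energy above the separated molecules in the gas phase comes to 12.3 kcal/mol at B3LYP-D3(BJ)/def2-SVP, 19.5 kcal/mol at B3LYP/6-31G(d), 21.1 kcal/mol at B3LYP/def2-SVP, 16.2 kcal/mol at B3LYP-D3(BJ)/def2-TZVP, 20.2 kcal/mol at M06-2X/def2-TZVP and 17.1 kcal/mol at ωB97X-D/6-311+G(d,p).

Now the other end of the path, from the diazo compound and the alkyne to the ring. We begin with the level of the structures themselves, which gives a reaction energy of -57.2 kcal/mol in electronic energy between the separate, relaxed molecules of the two sides at B3LYP-D3(BJ)/def2-SVP in the gas phase. The first line of the board carries a reaction energy of -52.3 kcal/mol in electronic energy between the separate, relaxed molecules of the two sides at B3LYP/6-31G(d)//B3LYP-D3(BJ)/def2-SVP in the gas phase. On the second line we write a reaction energy of -48.9 kcal/mol in electronic energy between the separate, relaxed molecules of the two sides at B3LYP/def2-SVP//B3LYP-D3(BJ)/def2-SVP in the gas phase. The third line holds a reaction energy of -50.1 kcal/mol in electronic energy between the separate, relaxed molecules of the two sides at B3LYP-D3(BJ)/def2-TZVP//B3LYP-D3(BJ)/def2-SVP in the gas phase. For the same two sides, the fourth line has a reaction energy of -51.5 kcal/mol in electronic energy between the separate, relaxed molecules of the two sides at M06-2X/def2-TZVP//B3LYP-D3(BJ)/def2-SVP in the gas phase. The fifth line closes the column with a reaction energy of -58.9 kcal/mol in electronic energy between the separate, relaxed molecules of the two sides at ωB97X-D/6-311+G(d,p)//B3LYP-D3(BJ)/def2-SVP in the gas phase.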